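`COc1ccccc1[C:4]1=[CH:9][CH:3]=[CH:6][C@:1]1(C)[CH:7]=O`

C7-C6 has to be made and C7-C1 has to be broken: you read both off this reaction, `COc1ccccc1[C:4]1=[CH:9][CH:3]=[CH:6][C@:1]1(C)[CH:7]=O>>COc1ccccc1[C:4]1=[C:1](C)[C@@H:6]([CH:7]=O)[CH:3]=[CH:9]1`.

The step drawn here, read from left to right, is a [1,5]-sigmatropic shift of an acyl group around a cyclopentadiene ring.

What do you have on the left? A ring of five carbons, C1, C4, C9, C3 and C6, with double bonds between C4 and C9 and between C3 and C6. C1 is the one saturated ring carbon, and it bears no hydrogen. Besides its two ring neighbours, C4 and C6, it carries a methyl group and the formyl group, whose carbon is C7. Those are four different groups, and C1 is a stereocentre. C4 carries a phenyl ring with a methoxy group on the carbon next to the point of attachment. C9, C3 and C6 each carry one hydrogen.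

Where does the acyl group go? From C1 to its ring neighbour C6. C7 keeps its hydrogen and its oxygen, and its partner on the ring changes from C1 to C6.

And what happens in the ring? C1-C4 rises to a double bond, and so does C3-C9. C6-C3 drops to a single bond, and so does C9-C4. The fifth ring bond, between the old and the new carbon of the acyl group, is a single bond on both sides. Every hydrogen stays on the carbon that bears it on the left.

What is new in the product? C6 is now the saturated ring carbon and the stereocentre, bearing the formyl group and its hydrogen, while C1 keeps its methyl group as a doubly bonded ring carbon.

On geometries from B3LYP-D3(BJ)/def2-SVP throughout: electronic energies in the gas phase, with barriers from the reactant at its lowest located minimum.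

The barrier of this step: 13.7 kcal/mol at M06-2X/def2-TZVP; 15.1 kcal/mol at ωB97M-V/def2-TZVP; the move, +1.4 kcal/mol.

In its class, 60 steps computed alike, the same change comes to +1.5 kcal/mol in the median and to between +1.1 kcal/mol and +1.9 kcal/mol in eight of ten: this step lies inside that span.

A next step of this class computed alike: its barrier at M06-2X/def2-TZVP plus the class's median, give or take 0.4 kcal/mol, is what to expect at ωB97M-V/def2-TZVP: it held in eight of ten or more of these steps.

For this step too the sum came within the allowance: 15.2 kcal/mol, 0.1 kcal/mol from its barrier at ωB97M-V/def2-TZVP.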